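The forecaster thought of a cycloaddition with the nitro group as the dipole and both of its oxygens adding across the triple bond. Partner A is `[O:2]=[N+:4]([O-:6])C(F)(F)F`, which bears O2, N4 and O6, and partner B is `[CH:3]#[C:7]OC`, which bears C3 and C7. N4 carries the trifluoromethyl group together with O2 and O6; C3 is the terminal carbon of the triple bond, and C7 carries the methoxy group. O2-C3 and O6-C7 form, so a ring closes that holds O2, N4, O6, C7 and C3, five atoms as drawn. In the drawn product O2-N4 drops to a single bond, and the triple bond C3-C7 drops to a double bond.

The useful frontier interaction should be the one between the empty orbital of the dipole and the filled orbital of the triple bond. The forecaster reasoned that the trifluoromethyl group would lower that empty orbital. The methoxy group should raise the filled one. The forecaster judged that this pairing would be well matched and would keep the barrier from being prohibitive. The forecaster reasoned that the methoxy group would make C3 the nucleophilic end and leave C7 with the positive polarisation. The forecaster assumed that the two nitro oxygens would be essentially equivalent, so that any asymmetry would come from the alkyne alone. An electrophilic oxygen should then engage C3 first, and O2-C3 should be clearly shorter than O6-C7 at the saddle point. The forecaster judged that a ring with two weak nitrogen-oxygen single bonds would release only a limited amount of energy. The transition state should then sit midway along the path.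

The calculation locates a saddle point with a single imaginary frequency of 481i cm-1, and along the path the bonds change in one stage. The optimised structure has O2-C3 at 1.92 Å at the transition state. The forecast of 2.02 Å for O2-C3 is 0.10 Å longer than the calculated value and counts as a hit. At the other contact, the one to the carbon bearing the methoxy group, the structure has O6-C7 at 2.13 Å. The forecast of 2.48 Å for O6-C7 is 0.35 Å longer than the calculated value. The product ring has O2-C3 at 1.40 Å at the product end of the path and O6-C7 at 1.40 Å.

By bond order is meant the Wiberg bond order in the IAO basis, by charge the IAO charge, at B3LYP-D3(BJ)/def2-SVP. The two new contacts show an O2-C3 bond order of 0.43 at the transition state and an O6-C7 bond order of 0.32. The three remaining bonds on the list show an O2-N4 bond order of 1.28, an N4-O6 bond order of 1.27 and a C3-C7 bond order of 2.26. O2-C3 stands at 44% of its change in bond order, and O6-C7 stands at 34% of its change in bond order. On average the two forming bonds stand at 39% of their change in bond order, with a synchronicity of 0.87 at the transition state. The blind forecast that the transition state would be central does not hold: the saddle point is early.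

Charge also passes between the molecules: partner B has given up 0.23 e of charge at the transition state, and partner A has taken up 0.23 e of charge at the transition state. What remains is the cost of reaching this geometry. Unless something else is named, an energy here is an electronic energy at ωB97M-V/def2-TZVP on geometries from B3LYP-D3(BJ)/def2-SVP in the gas phase, and a barrier is counted from the complex of the two partners. Bending partner A into place takes 19.2 kcal/mol of electronic energy to distort partner A into its transition-state shape at B3LYP-D3(BJ)/def2-SVP in the gas phase. Partner B requires 12.1 kcal/mol of electronic energy to distort partner B into its transition-state shape at B3LYP-D3(BJ)/def2-SVP in the gas phase. Once distorted, the two partners meet with an electronic interaction energy of -14.5 kcal/mol between the two distorted partners at the transition state at B3LYP-D3(BJ)/def2-SVP in the gas phase. The 19.2 kcal/mol of electronic energy to distort partner A, the 12.1 kcal/mol of electronic energy to distort partner B and the electronic interaction energy of -14.5 kcal/mol between them add up to the barrier of 16.8 kcal/mol in electronic energy above the separated molecules at B3LYP-D3(BJ)/def2-SVP in the gas phase. The path ends in the ring, with a -31.8 kcal/mol reaction energy in electronic energy between the minima at the two ends of the path at ωB97M-V/def2-TZVP//B3LYP-D3(BJ)/def2-SVP in the gas phase. The climb to the saddle point comes out as a barrier of 29.4 kcal/mol in electronic energy above the complex of the two partners at ωB97M-V/def2-TZVP//B3LYP-D3(BJ)/def2-SVP in the gas phase. The blind forecast of 20.0 kcal/mol for the barrier in electronic energy above the complex of the two partners at ωB97M-V/def2-TZVP//B3LYP-D3(BJ)/def2-SVP in the gas phase lies 9.4 kcal/mol under the calculated value.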